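`COC(=O)C[n:7]1[n:1][c:4](-c2ccccc2)[o:8][c:6]1=O`

Two bonds have to break, C4-O8 and N7-C6, in this reaction: `COC(=O)C[n:7]1[n:1][c:4](-c2ccccc2)[o:8][c:6]1=O>>COC(=O)C[N-:7][N+:1]#[C:4]c1ccccc1.O=[C:6]=[O:8]`. As drawn, from left to right, this step is a loss of carbon dioxide from a 1,3,4-oxadiazol-2(3H)-one to a nitrile imine.

The left side is one molecule, `COC(=O)Cn1nc(-c2ccccc2)oc1=O`: a five-membered ring of two nitrogens, two carbons and one oxygen, with a carbonyl group on one of the carbons. The right side is two molecules, `COC(=O)C[N-][N+]#Cc1ccccc1` and `O=C=O`.

Going by the labels, the ring runs N7, N1, C4, O8, C6 and back to N7. C4 carries a phenyl group. C6 carries the carbonyl oxygen and is bonded to both N7 and O8. N7 carries a methylene group, and that methylene carries a methyl ester group. N1 has just its two ring neighbours, N7 and C4.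

The product side holds no bond between atoms that were apart in the ring. C4-N1, a double bond in the ring as drawn, rises to a triple bond in the open-chain product. C6-O8 rises to a double bond in the small molecule, where C6 has a double bond to each of its two oxygens. N7, now bonded to N1 and the methylene carbon, bears a formal negative charge. N1, between N7 and C4, bears a formal positive charge. C4 is bonded to N1 and the phenyl ring. The ring atoms split into two sets: N7, N1 and C4 in the open chain, C6 and O8 in the carbon dioxide.

One set of geometries, optimised at B3LYP-D3(BJ)/def2-SVP, serves both levels; each reaction energy is taken between the separate, relaxed molecules of the two sides; electronic energies in the gas phase are used throughout. This step's reaction energy reads 46.5 kcal/mol at B3LYP-D3(BJ)/def2-SVP and 50.6 kcal/mol at ωB97M-V/def2-TZVP; the shift is +4.1 kcal/mol. Among the 111 steps counted for this class, shifts run from +3.3 kcal/mol to +4.9 kcal/mol in eight cases of ten, with a median of +4.0 kcal/mol; this step is among those counted and lies inside that span. As to a further step of the class, the reaction energy at ωB97M-V/def2-TZVP is estimated as the one at B3LYP-D3(BJ)/def2-SVP plus 4.0 kcal/mol, give or take 0.9 kcal/mol, as far as that span reaches from the median; that margin is on the change of level alone. Applied to this step, the rule turns 46.5 kcal/mol into 50.5 kcal/mol (plus 4.0 kcal/mol); the value computed at ωB97M-V/def2-TZVP is 50.6 kcal/mol; the difference, 0.1 kcal/mol, is inside the margin.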